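`[BH3-:5][NH3+:9].C[C@H](c1ccc(Br)cc1)[CH:6]=[O:8]>>[BH2:5][NH2:9].C[C@H](c1ccc(Br)cc1)[CH2:6][OH:8]`

`[BH3-:5][NH3+:9].C[C@H](C1OCCO1)[CH:6]=[O:8]>>[BH2:5][NH2:9].C[C@H](C1OCCO1)[CH2:6][OH:8]`

Taken from left to right as drawn, the one reaction is a transfer of two hydrogens from an amine borane to a carbonyl group and so is the other.

The single change between the two structures is one group on the aldehyde. The 4-bromophenyl member carries a benzene ring with bromine opposite its point of attachment; the 1,3-dioxolan-2-yl member carries in its place a five-membered ring of three carbons and two oxygens, attached through the carbon between the two oxygens. On the left-hand side of each reaction stand the amine borane, with three hydrogens on B5, three on N9 and a formal charge on each of these two atoms, and the aldehyde, with its carbonyl group between C6 and O8. On the right-hand side stand an uncharged molecule with two hydrogens left on each of B5 and N9, and the alcohol. In both members, H9-O8 and H5-C6 form, H9-N9 and B5-H5 break, and C6-O8 drops to a single bond. The changed group sits on the carbon next to C6, on the left-hand side and on the right-hand side alike. It is bonded directly to none of the atoms B5, N9, H9, H5, C6 or O8.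

Lower means more negative or less positive, and a lower member is named only where the two differ by more than 1.0 kcal/mol; in the solvent model no structure is relaxed again: reactants and products stand as optimised in the gas phase; one definition serves both members: right-hand side less left-hand side, taken between the separate, relaxed molecules of the two sides; the four reaction energies are electronic energies, computed at B3LYP-D3(BJ)/def2-SVP.

In the gas phase, -22.6 kcal/mol is computed as the reaction energy of the 4-bromophenyl member, -26.5 kcal/mol as that of the 1,3-dioxolan-2-yl member, so that the 1,3-dioxolan-2-yl member lies 3.9 kcal/mol lower.

The 4-bromophenyl member has a reaction energy of -16.4 kcal/mol in a conductor-like polarizable continuum model of toluene, the 1,3-dioxolan-2-yl member one of -20.3 kcal/mol: the 1,3-dioxolan-2-yl member is lower in reaction energy by 3.9 kcal/mol.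

The difference, the 1,3-dioxolan-2-yl member's reaction energy less the 4-bromophenyl member's, is what a formal exchange would cost or give: the 1,3-dioxolan-2-yl member's reaction forwards together with the 4-bromophenyl member's backwards.

Putting the conductor-like model of toluene in place of the gas phase shifts the 4-bromophenyl member's reaction energy by +6.2 kcal/mol and the 1,3-dioxolan-2-yl member's by +6.2 kcal/mol: the difference stays at -3.9 kcal/mol, the same to the tenth.

Within the class (271 counted pairs from 249 reactions), 0.4 kcal/mol is the median size of a difference's change, 5.8 kcal/mol that of a reaction energy's shift; in eight pairs out of ten the change is 0.7 kcal/mol or less; 198 pairs can be ranked in the gas phase, and in the conductor-like model of toluene the ranking is unchanged in 190, reversed in none and lost, as too close, in 8; this pair was itself counted.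

For one more pair from the class, no correction is applied: the difference in the gas phase is taken over in the conductor-like model of toluene, and eight times out of ten that misses by 0.7 kcal/mol or less; the lower member stays the lower in 190 of 198 pairs that can be ranked; the 0.4 kcal/mol of a difference compares with 5.8 kcal/mol for a reaction energy on its own: at least double; the 0.7 kcal/mol reflects how the differences scatter, not how accurate the continuum model is.

The rule holds exactly here: the difference is the same to the tenth at both settings; and the 1,3-dioxolan-2-yl member keeps the lower reaction energy from the gas phase to the conductor-like model of toluene.

How often such an estimate holds was counted on some computed cases of the class; for further cases it may hold less often.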